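Two copies of one ketene, each with a chlorine and a methyl group on its outer carbon: the forecaster thought at once of a ring closure in which the two molecules play different parts. As drawn, one molecule reacts through its carbon-carbon double bond and the other through its carbon-oxygen double bond, and the product is a four-membered lactone. Written out, the step is `C[C:3](Cl)=[C:8]=O.CC(Cl)=[C:7]=[O:9]>>C/C(Cl)=[C:7]1\[C@@:3](C)(Cl)[C:8](=O)[O:9]1`. To keep the two copies apart, partner A is `CC(Cl)=C=O`, which bears C3 and C8, and partner B is `CC(Cl)=C=O`, which bears C7 and O9.

The new bonds are C3-C7 and C8-O9. In the product C3 carries four different neighbours and is a stereocentre, while C7 keeps an exocyclic double bond to the carbon that bears the other chlorine and methyl group.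

The forecaster reasoned that the central carbon of a ketene would be the place for an attack, and that the two new bonds would not need to keep pace with each other. It expected the substituted carbon of one molecule to attack the central carbon of the other, with the oxygen of the attacked molecule expected to close the ring afterwards. From this the forecaster inferred that the carbon-carbon contact should be the tighter one at the saddle point and that the carbon-oxygen contact should still be the more open one. With one bond thought to be well along and the other thought to be only starting, the forecaster judged that the transition state would be central. On the barrier, the forecaster argued that the chlorine atoms should sharpen the appetite of both central carbons but should blunt the attacking carbons. It also thought that the methyl groups would get in the way at the carbon-carbon contact, so it expected a demanding climb.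

Now to the optimised saddle point, beginning with the geometry. The carbon-carbon contact appears as C3-C7 at 1.95 Å at the transition state, against C3-C7 at 1.51 Å at the product end of the path. The blind forecast of 2.08 Å for C3-C7 at the transition state came out 0.13 Å too long, which counts as a hit. The ring-closing contact to oxygen stands as C8-O9 at 2.32 Å, and once the lactone is made the calculation has C8-O9 at 1.39 Å at the product end of the path. For this second distance, the blind forecast of 2.35 Å for C8-O9 at the transition state came out 0.03 Å too long, which counts as a hit.

Lengths say where the atoms are; how much bonding has developed is a separate question. A word on definitions: charges are IAO charges and bond orders are Wiberg bond orders in the IAO basis, at B3LYP-D3(BJ)/def2-SVP. By that yardstick, the bond order of C8-O9 at the transition state, 0.12, is smaller than that of C3-C7, 0.43. Expressed as progress, C3-C7 has made 44% of its change in bond order at the transition state, and C8-O9 has made 12% of its change in bond order. The two old double bonds that take part are still there as C3-C8 with a bond order of 1.28 and C7-O9 with a bond order of 1.57. Electrons have also moved between the molecules: partner A has given up 0.32 e of charge at the transition state. Over both new bonds, the two forming bonds have made 28% of their change in bond order on average at the transition state. On where the saddle point lies along the path, the blind forecast that the transition state would be central does not hold: the saddle point is early.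

That leaves the energies. The convention comes first: barriers are counted from the separated molecules; unless something else is named they are given in electronic energy, in the gas phase, at ωB97M-V/def2-TZVP//B3LYP-D3(BJ)/def2-SVP. The ring closure comes with a -41.9 kcal/mol reaction energy in electronic energy between the separate, relaxed molecules of the two sides at ωB97M-V/def2-TZVP//B3LYP-D3(BJ)/def2-SVP in the gas phase. Bending the two ketenes into the shapes they have at the saddle point has a price, and the electronic distortion energy of partner A at B3LYP-D3(BJ)/def2-SVP in the gas phase, 12.4 kcal/mol, is smaller than that of partner B, 18.5 kcal/mol. Set against that price is an electronic interaction energy of -16.4 kcal/mol between the two distorted partners at the transition state at B3LYP-D3(BJ)/def2-SVP in the gas phase. At the level of the geometry itself the result is a 14.4 kcal/mol barrier in electronic energy above the separated molecules at B3LYP-D3(BJ)/def2-SVP in the gas phase. With the energy refined on the same geometry, the calculation gives a 17.5 kcal/mol barrier in electronic energy above the separated molecules at ωB97M-V/def2-TZVP//B3LYP-D3(BJ)/def2-SVP in the gas phase. Against that figure, the blind forecast of 28.0 kcal/mol for the barrier in electronic energy above the separated molecules at ωB97M-V/def2-TZVP//B3LYP-D3(BJ)/def2-SVP in the gas phase came out 10.5 kcal/mol too high.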